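In `CN(C)C(=O)[C@H]1C[C@@H:8]2[C:4](=O)[O:9][C@H:2]1[CH:5]=[CH:3]2>>O=[C:4]=[O:9].CN(C)C(=O)[C@H]1C[CH:8]=[CH:3][CH:5]=[CH:2]1`, C8-C4 and C2-O9 have to break, and the double bonds to be made are C8-C3, C5-C2 and O9-C4. The step drawn here, read from left to right, is a retro-Diels-Alder loss of carbon dioxide from the bicyclic adduct of a 2-pyrone and an alkene. The left side is one molecule, a bicycle with C8 and C2 as its two bridgehead carbons. Three bridges of two atoms each join them. One is the lactone bridge of C4 and O9, where C4 also carries a carbonyl oxygen. The second is C3 and C5, joined by a double bond, with C3 bonded to C8 and C5 bonded to C2. The third is a pair of saturated carbons: a methylene group on C8, and on C2 a ring carbon bearing the dimethylamide group. C8, C2, C3 and C5 each hold one hydrogen. The right side is two molecules. One is carbon dioxide, built from C4, O9 and the carbonyl oxygen of C4. The other is a six-membered carbon ring, a cyclohexadiene, in which C3-C5 drops to a single bond between the two new double bonds of the ring. Its dimethylamide group stands on the ring carbon between the methylene carbon and C2. The comparison is of electronic energies in the gas phase; both levels are run on one set of geometries, from B3LYP-D3(BJ)/def2-SVP; reaction energies are differences between the separate, relaxed molecules of the two sides. The reaction energy of this step is -2.0 kcal/mol at B3LYP-D3(BJ)/def2-SVP, -8.4 kcal/mol at B3LYP-D3(BJ)/def2-TZVP, a shift of -6.4 kcal/mol. Among the 384 steps counted for this class, the median shift is -6.7 kcal/mol, with eight of ten between -7.5 kcal/mol and -6.2 kcal/mol; this step is among those counted and lies inside that span. For a further step of this class, the estimate of the reaction energy at B3LYP-D3(BJ)/def2-TZVP is the value at B3LYP-D3(BJ)/def2-SVP less 6.7 kcal/mol, give or take 0.8 kcal/mol, as far as that span reaches from the median; the margin is on the shift between the two levels alone, not on how accurate either level is. On this step: -2.0 kcal/mol less 6.7 kcal/mol gives -8.7 kcal/mol; at B3LYP-D3(BJ)/def2-TZVP the calculation gives -8.4 kcal/mol; 0.3 kcal/mol apart, inside the margin.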